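Which bonds have to be made and broken in `CC[C:3]#[N+:5][N-:2]C.FC(F)(F)[N:1]=[CH2:6]>>CC[C:3]1=[N:5][N:2](C)[CH2:6][N:1]1C(F)(F)F`, and what comes of it for the two sides of the step?

Two bonds have to be made, C3-N1 and N2-C6. Of the bonds already there, N1-C6 drops to a single bond, and C3-N5 is drawn triple on the left and double on the right.

As drawn, from left to right, this step is a 1,3-dipolar cycloaddition of a nitrile imine to an imine.

Take the left side one molecule at a time. The nitrile imine is a chain of three atoms, C3, N5 and N2, with a formal plus charge on N5 and a formal minus charge on N2. An ethyl group stands on C3 and a methyl group on N2. In the imine, the double bond joins N1 and C6; C6 is a methylene end with two hydrogens, and N1 carries the trifluoromethyl group. None of the drawn bonds is lost outright, and every atom of both molecules ends up in the one product. The right side is that single molecule, a ring of five atoms in the order C3, N5, N2, C6, N1, and it carries no formal charge. The ring places the nitrogen with the trifluoromethyl group on the carbon with the ethyl group, and the methylene end on the nitrogen with the methyl group.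

Both reaction energies are differences between the separate, relaxed molecules of the two sides, product side less reactant side; the class is one in which two molecules become one; energies, geometries and harmonic frequencies alike come from B3LYP-D3(BJ)/def2-SVP, gas phase; each species counts as an ideal gas at 1 atm, 298.15 K. A correction of +19.8 kcal/mol leads from this step's reaction energy of -65.8 kcal/mol in electronic energy to -46.0 kcal/mol in free energy. The entropy term alone comes to +16.2 kcal/mol: the product is one molecule where two moved and turned freely, and that motion is now vibration; the remaining +3.6 kcal/mol of the correction comes from zero-point energy and thermal enthalpy. Class aside, over 22,021 computed steps in which two molecules become one, none larger than 28 non-hydrogen atoms, the correction has a median of +18.1 kcal/mol, and four in five lie between +16.1 kcal/mol and +19.7 kcal/mol; without a class to go by, the estimate is the electronic reaction energy plus 18.1 kcal/mol, give or take 2.0 kcal/mol. That count is mostly of cycloadditions, though, and a whole class of any kind can lie outside its margin, often at about 15 kcal/mol. Counting this class alone, 49 steps give a median correction of +19.2 kcal/mol, four in five between +18.1 kcal/mol and +20.5 kcal/mol; this step lies inside that range. The finer rule puts the reaction energy in free energy of a further step of the class at its electronic reaction energy plus 19.2 kcal/mol, margin 1.3 kcal/mol (how far that range reaches from its median); neither margin says how accurate a reaction energy is at this level: each measures the spread of the correction. The coarser rule, worked on this step, gives -47.7 kcal/mol where the calculation has -46.0 kcal/mol: 1.7 kcal/mol apart, inside the coarser rule's margin of 2.0 kcal/mol. By the class's median, -65.8 kcal/mol plus 19.2 kcal/mol, the estimate for this step is -46.6 kcal/mol: a gap of 0.6 kcal/mol to the computed -46.0 kcal/mol, inside the class's margin of 1.3 kcal/mol; of the two the class's rule lands nearer.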